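`C#[C:4][C@H:6](C)/[N:7]=[NH+:3]\[CH-:1]O`

Question: how high is the barrier for the shift of the alkynyl group from C6 to C1 in `C#C[C@H](C)/N=[NH+]\[CH-]O`, and what does the transition state look like?

The forecaster could see the two drawn structures, the list of bonds that change, the level and the medium; it could see no energy, no length and no bond order. The structures themselves say this much. In the reactant `C#[C:4][C@H:6](C)/[N:7]=[NH+:3]\[CH-:1]O` the alkynyl carbon C4 sits on C6, which also carries a methyl group and is bonded to N7. N7 is doubly bonded to N3, which bears a formal positive charge, and N3 is bonded to C1, which bears a formal negative charge and a hydroxyl group. In the product `C#[C:4][CH:1](O)[NH:3]/[N:7]=[CH:6]/C` no formal charges remain. C1-C4 forms and C6-C4 breaks, and the chain from C6 over N7 and N3 to C1 stays intact.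

The forecaster pictured C4 as shared between C6 and C1 on the way across. It reasoned that a charge-separated reactant should lie high above its neutral isomer, so that the step should be strongly exothermic. The forecaster thought that the hydroxyl group on C1 and the methyl group on C6 would each help to bring the barrier down. From the expected driving force it inferred an early transition state, and it expected the breaking bond to be stretched somewhat beyond a single bond, while the forming contact should still be long. The barrier itself was expected to be neither small nor prohibitive.

Now the calculated geometry, bond by bond. At the start of the shift the migrating group is held by C6-C4 at 1.48 Å at the reactant end of the path. The optimised saddle point, which carries a single imaginary frequency of 394i cm-1, has C6-C4 at 1.59 Å at the transition state. On this breaking bond, the forecast of 1.85 Å for C6-C4 was 0.26 Å too long. The new contact appears in the same structure as C1-C4 at 1.95 Å. The forecast of 2.15 Å for C1-C4 was 0.20 Å too long.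

How far have the two bonds come at that point? A word on definitions is needed: bond orders are Wiberg bond orders in the IAO basis and charges are IAO charges, at B3LYP-D3(BJ)/def2-SVP. By this count C1-C4 has made 42% of its change in bond order at the transition state, and C6-C4 has made 16% of its change in bond order. In the calculation, the two forming and breaking bonds have made 29% of their change in bond order on average. As to the position of the saddle point on the path, the blind forecast that the transition state would be early holds: this is an early transition state.

The energies remain, and their convention is this: what follows is electronic energy at ωB97M-V/def2-TZVP on geometries from B3LYP-D3(BJ)/def2-SVP in the gas phase wherever nothing else is named, with each barrier counted from the minimum at the reactant end of the path. From reactant to product the calculation gives a -22.3 kcal/mol reaction energy in electronic energy between the minima at the two ends of the path at ωB97M-V/def2-TZVP//B3LYP-D3(BJ)/def2-SVP in the gas phase. The climb to the saddle point is a barrier in electronic energy above the minimum at the reactant end of the path at ωB97M-V/def2-TZVP//B3LYP-D3(BJ)/def2-SVP in the gas phase that comes to 22.1 kcal/mol. For this last quantity, the blind forecast of 22.0 kcal/mol for the barrier in electronic energy above the minimum at the reactant end of the path at ωB97M-V/def2-TZVP//B3LYP-D3(BJ)/def2-SVP in the gas phase was 0.1 kcal/mol too low, which counts as a hit.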